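How does `CCC[C:9]#[N+:5][S-:8].c1cncc([C:1]#[CH:6])c1>>CCC[c:9]1[n:5][s:8][cH:6][c:1]1-c1cccnc1` build its ring, and how high is the barrier on the way there?

Let us begin with the bonds. Two have to be made: C9-C1 and S8-C6. Neither exists on the left, and both stand in the product. None has to be broken outright. C9-N5 and C1-C6 are triple bonds as drawn on the left, and each remains on the right as a link of the new ring, at a reduced order.

Now look at what each molecule brings. The first is a nitrile sulfide: a chain of three atoms, C9, N5 and S8, with a formal plus charge on N5 and a formal minus charge on S8. C9 carries the propyl group. The second is an alkyne on a pyridine ring. C1 carries that ring, attached at a carbon once removed from the ring nitrogen, and C6 is the terminal carbon with its hydrogen.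

The two ends of the chain are C9 and S8, and the two alkyne carbons are C1 and C6. Joining end to end closes a ring, with three atoms from the one molecule and two from the other. Which end meets which? The labels tell us: C9 meets C1, the carbon with the pyridine ring, and S8 meets C6, the carbon with the hydrogen. The propyl group and the pyridine ring thus end up on neighbouring ring carbons, C9 and C1, and the hydrogen stays on C6, next to the sulfur.

The product is an isothiazole, a five-membered ring with three carbons, one nitrogen and one sulfur. Going round it, we pass C9, N5, S8, C6, C1 and return to C9. As drawn, the formal charges on N5 and S8 are gone.

No structure was relaxed in a solvent: each number there rests on single points at the gas-phase geometries and is set against the gas phase; energies are electronic, at B3LYP-D3(BJ)/def2-SVP, the barrier counted from the complex of the two partners; 0.5 kcal/mol or less counts as about the same. For this step the calculation gives a barrier of 14.2 kcal/mol in the gas phase. In acetonitrile the conductor-like model raises the barrier by 2.4 kcal/mol and SMD raises it by 2.5 kcal/mol. In toluene the conductor-like model raises the barrier by 1.2 kcal/mol and SMD raises it by 1.6 kcal/mol. In the conductor-like model the barrier comes out 1.2 kcal/mol higher in acetonitrile than in toluene. Charges are IAO charges. The labelled atoms are, as drawn, C9, N5 and S8 of the nitrile sulfide and C1 and C6 of the alkyne: C9-C1 and S8-C6 are the new bonds, and C9-N5 and C1-C6 are the triple bonds that become ring bonds. At the transition state the labelled atoms bear about as much charge, signs aside, as at the reactant end of the path. In every 100 steps computed alike whose labelled atoms bear about as much charge, signs aside, at the transition state, acetonitrile in the conductor-like model lowers the barrier in 51, raises it in 16 and leaves it about the same in 33: this step belongs to the 16 with the higher barrier; in SMD acetonitrile raises this step's barrier.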